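`[CH2:6]=[O+:9][O-:8].Brc1ccc([CH:4]=[CH2:7])cc1>>Brc1ccc([C@@H:4]2[O:8][O:9][CH2:6][CH2:7]2)cc1`

`[CH2:6]=[O+:9][O-:8].C1CC1[CH:4]=[CH2:7]>>C1CC1[C@H:4]1[O:8][O:9][CH2:6][CH2:7]1`

One class holds both reactions shown: taken from left to right as drawn, either one is a 1,3-dipolar cycloaddition of a carbonyl oxide to an alkene.

The single change between the two reactions is the group on C4: 4-bromophenyl in the 4-bromophenyl member, cyclopropyl in the cyclopropyl member. In each member the left-hand side holds two separate molecules. One of them is the carbonyl oxide, a chain of C6, O9 and O8, with a double bond between C6 and O9, a formal positive charge on O9 and a formal negative charge on O8. The other is the alkene, with C4 doubly bonded to C7, a methylene end. The right-hand side of each member is one molecule, with a five-membered ring that holds two oxygens bonded to each other. In ring order its atoms are C4, O8, O9, C6 and C7. It has two bonds that the left-hand side lacks: C6-C7 and O8-C4. C6-O9 drops to a single bond, C7-C4 drops to a single bond, and the formal charges on O9 and O8 are gone. On each side of each reaction the changed group sits directly on C4, an atom whose bonds change. In the 4-bromophenyl member the bromine stands further off, on the benzene ring carbon opposite the one bonded to C4.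

One definition serves both members: right-hand side less left-hand side, taken between the separate, relaxed molecules of the two sides; the four numbers rest on the structures optimised at B3LYP-D3(BJ)/def2-SVP, on which the harmonic frequencies are computed at the same level; what is compared throughout is the reaction energy at B3LYP-D3(BJ)/def2-SVP in the gas phase; lower means more negative or less positive, and a lower member is named only where the two differ by more than 1.0 kcal/mol; in the free energies the temperature is 298.15 K and each molecule is an ideal gas at 1 atm; where two molecules become one, the free motion of two is traded for vibration in one, and the entropy so lost puts the reaction energy in free energy above the electronic one. The 4-bromophenyl member's reaction energy in electronic energy amounts to -65.7 kcal/mol, the cyclopropyl member's to -68.2 kcal/mol; the difference comes to 2.5 kcal/mol, and the lower value belongs to the cyclopropyl member. The 4-bromophenyl member has a reaction energy of -48.5 kcal/mol in free energy, the cyclopropyl member one of -50.3 kcal/mol: a difference of 1.8 kcal/mol, and the cyclopropyl member lies lower. Run the cyclopropyl member's reaction forwards and the 4-bromophenyl member's backwards, on paper: the energy of that exchange is the cyclopropyl member's reaction energy less the 4-bromophenyl member's. The shifts from electronic energy to free energy are +17.2 kcal/mol (the 4-bromophenyl member) and +17.9 kcal/mol (the cyclopropyl member); the difference was -2.5 kcal/mol and becomes -1.8 kcal/mol: a change of 0.7 kcal/mol. In this class, where 196 pairs of 175 reactions are counted, one reaction energy shifts by 17.9 kcal/mol and a pair's difference by 0.4 kcal/mol (median sizes); in eight pairs out of ten the difference changes by 0.8 kcal/mol at most; a lower member is named in electronic energy in 136 pairs; in free energy that member stays lower in 121, gives way in none, and the call is too close in 15; that count includes this pair. For a pair of the class that was not counted, estimate the difference in free energy by the one in electronic energy; eight times out of ten the two lie within 0.8 kcal/mol; in 121 of the 136 ranked pairs the lower member stays the same; single reaction energies are shifted at least twice as much, 17.9 kcal/mol against 0.4 kcal/mol in the median; the accuracy of the harmonic treatment is not what these counts test. This pair: a change of 0.7 kcal/mol in the difference, within the 0.8 kcal/mol that covers eight pairs in ten; the cyclopropyl member stays the lower member, in electronic energy and in free energy.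

How often such an estimate holds was counted on some computed cases of the class; for further cases it may hold less often.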